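The task is to trace the step `COC(=O)[C:9]#[N+:6][S-:5].C1CC[C:3](=[O:2])C1>>COC(=O)[C:9]1=[N:6][S:5][O:2][C:3]12CCCC2` along its path, from the bonds that change to the height of its barrier.

Read the partners as drawn. In `COC(=O)[C:9]#[N+:6][S-:5]`, C9 carries the methyl ester group and is joined by a triple bond to N6, which holds the formal positive charge; N6 in turn carries S5, which holds the formal negative charge. In `[O:2]=[C:3]1CCCC1`, C3 is the carbonyl carbon, double-bonded to O2, with a ring methylene group on either side. That ring has five members.

Two bonds form, C9-C3 and S5-O2. The new ring runs C9, N6, S5, O2, C3 and back to C9. No pair of atoms bonded on the left is parted on the right: C9 stays bound to N6, and C3 stays bound to O2. The drawing then shows C9-N6 as a double bond, and C3-O2 drops to a single bond. On the right, N6 and S5 carry no formal charge. The product `COC(=O)[C:9]1=[N:6][S:5][O:2][C:3]12CCCC2` holds two five-membered rings that share one carbon atom. C3 is the shared atom, and C9 keeps the ester group.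

The step drawn here, read from left to right, is a 1,3-dipolar cycloaddition of a nitrile sulfide to a carbonyl group.

This way round is one of two ways in which these two partners could add; calculation alone does not settle which way such partners take in an experiment.

What the drawing leaves open is the energy along this path and the place of the transition state on it. What follows is electronic energy at B3LYP-D3(BJ)/def2-SVP in the gas phase, with each barrier counted from the complex of the two partners, wherever nothing else is named. Throughout, by bond order is meant the Wiberg bond order in the IAO basis, by charge the IAO charge.

The distances to watch are C9-C3 and S5-O2, each with its bond order. At 3% of the stretch of the path in which the bonds change, the electronic energy at B3LYP-D3(BJ)/def2-SVP in the gas phase is 17.9 kcal/mol above the complex of the two partners, with C9-C3 at 2.50 Å (bond order 0.06), S5-O2 at 2.73 Å (0.04).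

Where does the transition state lie? The transition state is reached at 43% of the stretch of the path in which the bonds change.

How high is that barrier? The calculation finds a barrier that comes to 27.8 kcal/mol in electronic energy above the complex of the two partners at B3LYP-D3(BJ)/def2-SVP in the gas phase, and beside it stands a barrier that comes to 29.2 kcal/mol in electronic energy above the complex of the two partners at ωB97M-V/def2-TZVP//B3LYP-D3(BJ)/def2-SVP in the gas phase.

How far have the bond changes come at the transition state? Judged by how far the bond changes have come at the transition state, 37% on average (under 40% early, over 60% late), the transition state is early; the per cent of the stretch says where it lies on the way, which is another measure. The path runs in one stage.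

Beyond the barrier, look again at the same two pairs of atoms, C9 with C3 and S5 with O2. At 100% of the stretch of the path in which the bonds change, the electronic energy at B3LYP-D3(BJ)/def2-SVP in the gas phase is 0.4 kcal/mol above the complex of the two partners, with C9-C3 at 1.55 Å (bond order 0.95), S5-O2 at 1.91 Å (0.78).

The path goes on beyond the point at 100% of that stretch: the energy there is still 8.0 kcal/mol above the minimum at the product end of the path. The step has a -7.6 kcal/mol reaction energy in electronic energy between the minima at the two ends of the path at B3LYP-D3(BJ)/def2-SVP in the gas phase. B3LYP-D3(BJ)/def2-SVP puts this step's reaction energy too high: on the same geometries ωB97M-V/def2-TZVP gives -22.4 kcal/mol.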